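Notes to self on a pair of vinyl shifts. Start from the drawings. The hydroxy member is `C=[CH:3][N:5](O)[C:9](C)=[O:1]>>C=[CH:3][O:1]/[C:9](C)=[N:5]/O` and the methyl member is `C=[CH:3][N:5](C)[C:9](C)=[O:1]>>C=[CH:3][O:1]/[C:9](C)=[N:5]/C`. In both, the vinyl carbon C3 sits on the amide nitrogen N5, and N5 is joined to the carbonyl carbon C9, which carries O1 and a methyl group. The C3-O1 bond forms and the C3-N5 bond breaks. The reacting atoms C3, N5, C9 and O1 form a ring of four atoms at the transition state. The one thing changed is the second group on N5, hydroxy or methyl. That group stands directly on an atom that gives up a bond.

What would one expect from the structures alone? The forecaster reasoned that the barrier would depend on how easily N5 lets go of C3 and takes on double-bond character toward C9. It reasoned that a methyl group would leave the amide conjugation intact, so that nitrogen would keep a firm grip on C3. The forecaster argued that the electronegative oxygen of the hydroxy group would pull density from N5 and would weaken the bond to C3. It thought that the lone pairs on neighbouring nitrogen and oxygen would be an unfavourable arrangement, one that should be relieved as N5 rehybridizes. The forecaster expected the hydroxy member to have the lower barrier by a moderate margin.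

Convention for what comes next: unless something else is named, an energy here is an electronic energy at ωB97M-V/def2-TZVP on geometries from B3LYP-D3(BJ)/def2-SVP in the gas phase, and a barrier is counted from the minimum at the reactant end of the path. On which member comes out below, the blind forecast that the hydroxy member would have the lower barrier does not hold: the barrier in electronic energy above the minimum at the reactant end of the path at ωB97M-V/def2-TZVP//B3LYP-D3(BJ)/def2-SVP in the gas phase for the methyl member, 59.8 kcal/mol, is lower than that for the hydroxy member, 63.1 kcal/mol. Stated as a difference, the barrier in electronic energy above the minimum at the reactant end of the path at ωB97M-V/def2-TZVP//B3LYP-D3(BJ)/def2-SVP in the gas phase of the hydroxy member lies 3.3 kcal/mol above that of the methyl member. For the size of the gap, the blind forecast of 3.0 kcal/mol for the gap by which the hydroxy member would lie below the other, both barriers taken in electronic energy above the minimum at the reactant end of the path at ωB97M-V/def2-TZVP//B3LYP-D3(BJ)/def2-SVP in the gas phase, came out 6.3 kcal/mol too large.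

Now the two saddle points, bond by bond. One note beforehand: bond orders are Wiberg bond orders in the IAO basis, at B3LYP-D3(BJ)/def2-SVP. The changed group stands on N5. The bond to ask about at the start is the one N5 gives up. In length, C3-N5 at the transition state of the hydroxy member, 1.88 Å, is longer than N5-C3 at the transition state of the methyl member, 1.83 Å. In progress, the share of its change in bond order that N5-C3 has made at the transition state of the methyl member, 53%, and the share of its change in bond order that C3-N5 has made at the transition state of the hydroxy member, 55%, are about the same. Next the bond that closes the ring at oxygen: C3-O1 at the transition state of the hydroxy member, 1.81 Å, is longer than that bond at the transition state of the methyl member, 1.72 Å. Its progress differs too, as the share of its change in bond order that C3-O1 has made at the transition state of the hydroxy member, 49%, is smaller than that at the transition state of the methyl member, 55%. Within one member, at the transition state of the methyl member, C3-O1 and N5-C3 are about equally far along. As for the position along the path, the transition state is central in both members. At the far end of the step, the reaction energy in electronic energy between the minima at the two ends of the path at ωB97M-V/def2-TZVP//B3LYP-D3(BJ)/def2-SVP in the gas phase for the hydroxy member, 11.3 kcal/mol, is lower than that for the methyl member, 16.4 kcal/mol.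

And the forming bond's length at the transition state, set against the barrier?

In this pair the lower barrier in electronic energy above the minimum at the reactant end of the path at ωB97M-V/def2-TZVP//B3LYP-D3(BJ)/def2-SVP in the gas phase goes with the shorter C3-O1 distance at the transition state.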